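Bonds to make and break in `[H]/N=[C:3](\N)[CH2:1][C:5](N)=[O:8]>>[H]/N=[C:3](\N)[O:8][C:5](N)=[CH2:1]`: C3-O8 has to form and C3-C1 has to break. C3 carries two nitrogens and starts out bonded to the methylene carbon C1. C1 is bonded to C5, and C5 holds an amino group and the doubly bonded O8. In the drawn product O8 bridges C3 and C5, and C1 is a methylene end on C5. So C5-C1 rises to a double bond and C5-O8 drops to a single bond. At the saddle point the reacting atoms form a ring of four atoms.

Geometry note: the saddle point and the minima on both sides were optimised at B3LYP-D3(BJ)/def2-SVP. The other two levels, M06-2X/def2-TZVP and ωB97M-V/def2-TZVP, are single points on those geometries.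

Open questions for later me: how high does the saddle point stand above `[H]/N=C(\N)CC(N)=O`? How far does that height differ from level to level? And where does `[H]/N=C(\N)OC(=C)N` lie relative to `[H]/N=C(\N)CC(N)=O`?

Convention for these notes: energies are given in electronic energy at B3LYP-D3(BJ)/def2-SVP in the gas phase, unless something else is named, and a barrier is counted from the minimum at the reactant end of the path.

Shifts get noted ahead of the heights themselves, one level after the other, in the order named above. For this saddle point, set against B3LYP-D3(BJ)/def2-SVP, M06-2X/def2-TZVP//B3LYP-D3(BJ)/def2-SVP moves the barrier, counted from the minimum at the reactant end of the path, by 0.9 kcal/mol, which counts as about the same, both in electronic energy in the gas phase. For the same saddle point, set against B3LYP-D3(BJ)/def2-SVP, ωB97M-V/def2-TZVP//B3LYP-D3(BJ)/def2-SVP moves the barrier, counted from the minimum at the reactant end of the path, by 0.0 kcal/mol, which counts as about the same, both in electronic energy in the gas phase.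

The heights themselves are next. For the climb from `[H]/N=C(\N)CC(N)=O` to this saddle point, with the saddle point and the minima on both sides kept as optimised at B3LYP-D3(BJ)/def2-SVP, the barrier in electronic energy above the minimum at the reactant end of the path in the gas phase comes to 82.7 kcal/mol at B3LYP-D3(BJ)/def2-SVP, 83.6 kcal/mol at M06-2X/def2-TZVP and 82.7 kcal/mol at ωB97M-V/def2-TZVP.

Now the other end of the path, `[H]/N=C(\N)OC(=C)N` set against `[H]/N=C(\N)CC(N)=O`. The calculation has a reaction energy of 27.7 kcal/mol in electronic energy between the minima at the two ends of the path at B3LYP-D3(BJ)/def2-SVP in the gas phase. Next in the same order comes a reaction energy of 25.7 kcal/mol in electronic energy between the minima at the two ends of the path at M06-2X/def2-TZVP//B3LYP-D3(BJ)/def2-SVP in the gas phase. The third entry for my notes is a reaction energy of 27.9 kcal/mol in electronic energy between the minima at the two ends of the path at ωB97M-V/def2-TZVP//B3LYP-D3(BJ)/def2-SVP in the gas phase.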